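Student: If somebody sees only the drawings of this cycloaddition, how near can they come to the barrier and to the look of the transition state?

Let us begin with what the forecaster could see, and what not. It had the drawn structures, the list of bonds that change, and the method that was going to be used. It had no energy, no length and no bond order from the calculation. The whole step is `C/[N+:1]([CH2-:5])=[CH:6]\C#N.C[C:7]#[C:9]C=O>>C[N:1]1[CH2:5][C:9](C=O)=[C:7](C)[C@H:6]1C#N`. To name the molecules, partner A is `[CH2-:5]/[N+:1](C)=[CH:6]/C#N`, which bears N1, C5 and C6, and partner B is `C[C:7]#[C:9]C=O`, which bears C7 and C9. In partner A the nitrogen N1 carries a methyl group and a formal positive charge, and it stands between two carbon ends. One end, C5, is a bare methylene carbon drawn with a formal negative charge. The other end, C6, bears one hydrogen and the cyano group. In partner B the triple bond joins C7, which carries a methyl group, to C9, which carries the aldehyde group. In the product `C[C:7]1=[C:9](C=O)[CH2:5][N:1](C)[C@@H:6]1C#N` C6-C7 is a new bond and C5-C9 is a new bond, so a five-membered ring closes that holds N1 and four carbons. The bond C7-C9 drops to a double bond inside that ring, and N1-C6 drops to a single bond.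

From this the forecaster reasoned toward four guesses. It thought that C5 would be the stronger nucleophilic end of partner A, since the cyano group should draw charge away from C6. It thought that C7 would be the better accepting carbon of partner B, since that carbon lies beta to the carbonyl group. The forecaster judged that the given pairing should join the strongest donor site to the weaker acceptor site. It therefore expected a barrier above that of the other pairing, yet one kept down by a reactive partner A and a ring closure that should release energy. For the geometry, the forecaster expected C5-C9 to be the shorter of the two forming distances and C6-C7 the longer. Both distances should lie in the usual range for partly made carbon-carbon bonds, the forecaster thought, and so the transition state was expected to be central.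

Now to the calculation, geometry first. On the shape of the path, the path has a single stage. At the cyano-bearing end the optimised saddle point has C6-C7 at 2.27 Å at the transition state. The forecast of 2.42 Å for C6-C7 was 0.15 Å too long, which counts as a hit. At the methylene end the same structure shows C5-C9 at 2.50 Å. For this second distance, the forecast of 2.25 Å for C5-C9 was 0.25 Å too short. The guess that C5-C9 would be the shorter of the two forming distances does not hold. For scale, the ring bonds end up as C6-C7 at 1.54 Å at the product end of the path and C5-C9 at 1.51 Å.

How far have the bonds come at that point? A word on the measures: bond orders are Wiberg bond orders in the IAO basis and charges are IAO charges, at B3LYP-D3(BJ)/def2-SVP. Along the forming bonds, C6-C7 stands at 30% of its change in bond order at the transition state, and C5-C9 stands at 19% of its change in bond order. The bonds that are already there appear as C7-C9 with a bond order of 2.43 and C5-N1 with a bond order of 1.43. On average the two forming bonds stand at 24% of their change in bond order. Regarding the place of the saddle point on the path, the blind forecast that the transition state would be central does not hold: this is an early transition state.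

Charge moves between the molecules as well: partner A has given up 0.20 e of charge at the transition state. The frontier orbitals can be set beside this, for the gap from the HOMO of partner A to the LUMO of partner B at B3LYP-D3(BJ)/def2-SVP, 3.5 eV, is smaller than the gap from the HOMO of partner B to the LUMO of partner A at B3LYP-D3(BJ)/def2-SVP, 5.9 eV.

That leaves the energies. As a convention, the level is ωB97M-V/def2-TZVP//B3LYP-D3(BJ)/def2-SVP in the gas phase and the energies are given in electronic energy, unless something else is named; a barrier is counted from the separated molecules. The ring closure comes with a reaction energy in electronic energy between the separate, relaxed molecules of the two sides at ωB97M-V/def2-TZVP//B3LYP-D3(BJ)/def2-SVP in the gas phase that comes to -80.3 kcal/mol. The height of the saddle point can be taken apart at the level of the geometry: the 7.7 kcal/mol of electronic energy to distort partner A, the 8.2 kcal/mol of electronic energy to distort partner B and the electronic interaction energy of -20.6 kcal/mol between them add up to the barrier of -4.7 kcal/mol in electronic energy above the separated molecules at B3LYP-D3(BJ)/def2-SVP in the gas phase. With the larger basis set the calculation arrives at a barrier in electronic energy above the separated molecules at ωB97M-V/def2-TZVP//B3LYP-D3(BJ)/def2-SVP in the gas phase that comes to -2.2 kcal/mol. Set against that number, the blind forecast of 13.0 kcal/mol for the barrier in electronic energy above the separated molecules at ωB97M-V/def2-TZVP//B3LYP-D3(BJ)/def2-SVP in the gas phase was 15.2 kcal/mol too high.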